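`C=C/[CH:3]=[N+:4](/C)[O-:2].FC[C:7]#[CH:6]>>C=C[C@H:3]1[N:4](C)[O:2][C:7](CF)=[CH:6]1`

`C=C/[CH:3]=[N+:4](/C)[O-:2].FC(F)(F)C[C:7]#[CH:6]>>C=C[C@H:3]1[N:4](C)[O:2][C:7](CC(F)(F)F)=[CH:6]1`

As drawn, from left to right, either reaction is a 1,3-dipolar cycloaddition of a nitrone to an alkyne.

One change between the two structures: in the fluoro member the methylene carbon on the alkyne carries a fluorine, and in the trifluoromethyl member that methylene carbon carries a trifluoromethyl group. Everything else is shared. In the nitrone, C3 is double-bonded to N4 and N4 is single-bonded to O2; N4 has the formal plus charge and O2 the formal minus. C3 also bears a vinyl group, and N4 bears a methyl group. The alkyne is terminal: C6 has a hydrogen, and C7 bears the methylene carbon.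

In both reactions two bonds form: C3-C6 and O2-C7. No bond breaks as drawn. C3-N4 drops to a single bond. C6-C7 is drawn triple in the alkyne and double in the product.

The changed group sits on neither C6 nor C7. It is attached to the methylene carbon, the neighbour of C7, so it stands one atom away from a carbon that gains a bond.

Each product is a neutral five-membered ring running C3, N4, O2, C7, C6. C3 is a stereocentre that keeps the vinyl group, N4 keeps the methyl group, and C7 holds the methylene carbon with its changed group.

The zero of both barriers is the separated molecules; the kind of energy and the medium stay the same throughout: electronic energy, in the gas phase; no lower barrier is named where the two lie within 1.0 kcal/mol; both levels use one set of geometries, optimised at B3LYP-D3(BJ)/def2-SVP.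

The barriers at B3LYP-D3(BJ)/def2-SVP are 8.0 kcal/mol for the fluoro member and 9.1 kcal/mol for the trifluoromethyl member; the gap is 1.1 kcal/mol, and the lower barrier is the fluoro member's.

At B3LYP-D3(BJ)/def2-TZVP the calculation gives 12.8 kcal/mol for the fluoro member and 13.7 kcal/mol for the trifluoromethyl member, a gap of 0.9 kcal/mol: too close to call.

From B3LYP-D3(BJ)/def2-SVP to B3LYP-D3(BJ)/def2-TZVP the fluoro member's barrier moves by +4.8 kcal/mol and the trifluoromethyl member's by +4.6 kcal/mol; the gap between the two, counted as the trifluoromethyl member's barrier less the fluoro member's, changes from +1.1 kcal/mol to +0.9 kcal/mol, by 0.2 kcal/mol.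

For the 438 pairs counted in this class, which 420 reactions make up, the median size of a barrier's move is 4.9 kcal/mol, that of a gap's move 0.4 kcal/mol; 0.8 kcal/mol or less is the move of eight gaps in ten; taken over the 285 pairs whose gap is called at B3LYP-D3(BJ)/def2-SVP: the same order at B3LYP-D3(BJ)/def2-TZVP in 253, the other order in none, too close to call in 32; this pair is among those counted.

As for a further pair of this class, the gap at B3LYP-D3(BJ)/def2-SVP stands for the gap at B3LYP-D3(BJ)/def2-TZVP, give or take 0.8 kcal/mol in eight cases of ten; a barrier by itself moves by 4.9 kcal/mol in the median, at least twice as far as a gap (0.4 kcal/mol); these numbers leave aside how near either level comes to the truth.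

The gap of this pair moves by 0.2 kcal/mol, which lies within the 0.8 kcal/mol that covers eight cases of ten; the pair's order, called at B3LYP-D3(BJ)/def2-SVP, comes too close to call at B3LYP-D3(BJ)/def2-TZVP.

How often such an estimate holds was counted on some computed cases of the class; for further cases it may hold less often.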